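`N#C[C@H:1]1[C:2](=O)[CH:5]=[C:8]1c1ccoc1`

C2-C1 is the one bond that has to break in `N#C[C@H:1]1[C:2](=O)[CH:5]=[C:8]1c1ccoc1>>N#C/[CH:1]=[C:8](/c1ccoc1)[CH:5]=[C:2]=O`, while C2-C5, C8-C1 and C5-C8 each change between single and double. As drawn, from left to right, this step is an electrocyclic ring opening of a cyclobutenone to a vinylketene. The reactant is a four-membered ring of C1, C2, C5 and C8. C1 carries the cyano group and one hydrogen, and it is the stereocentre as drawn. C2 is the carbonyl carbon, bonded to C1 and C5. C5 carries one hydrogen and is joined to C8 by the ring double bond. C8 carries a furan ring and closes the ring through its bond to C1. When C2-C1 breaks, the ring opens to a chain. C8-C1 rises to a double bond, C5-C8 drops to a single bond, and C2-C5 rises to a double bond. C2 now bears two double bonds, one to oxygen and one to C5, which make up the ketene end. C1 is now a trigonal carbon, and across its new double bond to C8 the cyano group stands trans to the furan ring. Both barriers are electronic energies in the gas phase, counted from the minimum at the reactant end of the path, on geometries from B3LYP-D3(BJ)/def2-SVP. At B3LYP/def2-SVP this step's barrier is 21.9 kcal/mol, at B3LYP-D3(BJ)/def2-SVP 21.3 kcal/mol: a move by -0.6 kcal/mol. That move has a median of -0.6 kcal/mol in its class (96 steps computed alike) and runs from -1.0 kcal/mol to -0.3 kcal/mol in eight of ten: this step lies inside that span. Take the barrier at B3LYP/def2-SVP of a next step computed alike and add the median of its class; the barrier at B3LYP-D3(BJ)/def2-SVP should lie within 0.4 kcal/mol of that: of the steps counted, eight of ten or more bear that out. On this step itself the barrier at B3LYP/def2-SVP lies 0.6 kcal/mol from the one at B3LYP-D3(BJ)/def2-SVP; the median added brings it to 21.3 kcal/mol, 0.0 kcal/mol away: within the allowance. This step is one of the 96 steps counted.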